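A: Start from the structures. The reactant is `C/[C:3]([C:4]#N)=[CH:6]/[CH:7]=O`, and it falls apart into `C#CC` and `N#CC=O`. On seeing this, the forecaster pictured the cyano group walking from one carbon to another while the chain is cut.

B: Which bonds are involved?

A: C3-C4 breaks, C7-C4 forms, C7-C6 breaks. The reacting atoms C4, C3, C6 and C7 form a ring of four atoms at the transition state.

B: And how did the forecaster get from there to a barrier?

A: The forecaster reasoned that a ring of this size would be geometrically awkward and electronically poorly suited to changing all bonds at once. It reasoned that a migrating carbon could not bridge as comfortably as a hydrogen would. All of that should push the barrier up.

B: Anything expected to help?

A: The forecaster thought the rod-like cyano group could slide between two carbons while carrying some negative charge. It thought the formyl carbon would be a willing acceptor for the incoming nitrile carbon. The methyl group was expected to help a little through donation.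

B: And the geometry of the saddle point?

A: The forecaster pictured the cyano carbon sitting roughly midway between C3 and C7. The old bond to C3 should be stretched but still partly there, and the new bond to C7 was expected to be somewhat longer than it. The forecaster concluded that the transition state would be central.

B: Good. Then the calculation, geometry before energy. What about the bond being closed?

A: The optimised saddle point has C7-C4 measuring 1.72 Å at the transition state, against C7-C4 measuring 1.48 Å at the product end of the path. The blind forecast of 2.15 Å for C7-C4 at the transition state came out 0.43 Å too long.

B: Next, the bond that the cyano group leaves.

A: It starts with C3-C4 measuring 1.44 Å at the reactant end of the path, and the saddle point shows C3-C4 measuring 2.13 Å at the transition state. On that distance, the forecast of 2.05 Å for C3-C4 came out 0.08 Å too short, which counts as a hit.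

B: The third one, C7-C6?

A: There the computed structures go from C7-C6 measuring 1.48 Å at the reactant end of the path to C7-C6 measuring 1.65 Å at the transition state.

B: How far has each bond come, electronically?

A: A convention comes with that: the charges are IAO charges and the bond orders are of Wiberg's kind, in the IAO basis, at B3LYP-D3(BJ)/def2-SVP. By that count C7-C4 has made 65% of its change in bond order at the transition state, and C3-C4 has made 78% of its change in bond order. For the chain bond, C7-C6 has made 33% of its change in bond order.

B: Is there an order between the chain bond and the other two?

A: Along the path C7-C4 changes before C7-C6, and along the path C7-C6 lags behind C3-C4. Still, along the path the bonds change in one stage.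

B: And the average?

A: The three forming and breaking bonds have made 59% of their change in bond order on average at the transition state. As to where the saddle point lies, the blind forecast that the transition state would be central holds: the transition state is central.

B: Now the height. How are energies counted?

A: Here energies are given in electronic energy at ωB97M-V/def2-TZVP//B3LYP-D3(BJ)/def2-SVP in the gas phase, unless something else is named, and a barrier is counted from the minimum at the reactant end of the path. The climb comes out as a 93.6 kcal/mol barrier in electronic energy above the minimum at the reactant end of the path at ωB97M-V/def2-TZVP//B3LYP-D3(BJ)/def2-SVP in the gas phase.

B: Set against the estimate?

A: The blind forecast of 66.0 kcal/mol for the barrier in electronic energy above the minimum at the reactant end of the path at ωB97M-V/def2-TZVP//B3LYP-D3(BJ)/def2-SVP in the gas phase came out 27.6 kcal/mol too low.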